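`CC(C)(C)O[C@H:3]1[CH:7]=[CH:8][CH2:6]1>>CC(C)(C)O/[CH:3]=[CH:7]/[CH:8]=[CH2:6]`

`CN(C)c1ccc([C@@H:3]2[CH:7]=[CH:8][CH2:6]2)cc1>>CN(C)c1ccc(/[CH:3]=[CH:7]/[CH:8]=[CH2:6])cc1`

One class holds both reactions shown: taken from left to right as drawn, either one is an electrocyclic ring opening of a cyclobutene.

Same core in both reactions: four carbons, C3, C7, C8 and C6, drawn as a four-membered ring on the left-hand side and as an open chain on the right-hand side. On the left of each, C7-C8 is the ring's double bond, C6 is a methylene carbon, and C3 is a stereocentre carrying one hydrogen and the varied group. On the right, the chain has two double bonds and ends in C6 as a methylene end, and C3 is no longer a stereocentre. Bond changes, the same for both members: C3-C6 breaks, which opens the ring. C3-C7 rises to a double bond, drawn trans, and C8-C6 rises to a double bond. C7-C8 drops to a single bond.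

The one changed group sits on C3, an atom whose bonds change, on both sides of each reaction. In the tert-butoxy member, it is attached to C3 through its oxygen. In the 4-(dimethylamino)phenyl member, it is attached through a benzene ring carbon, with the dimethylamino nitrogen at the para position of that ring, further off.

Structures are not part of the comparison: reactants and products are those of B3LYP-D3(BJ)/def2-SVP, and so are the harmonic frequencies; the four reaction energies are computed at B3LYP-D3(BJ)/def2-SVP for the gas phase; a difference of 1.0 kcal/mol or less is too close to call; above that, the lower reaction energy is the more negative or less positive one; either member's reaction energy is a difference between the reactant and the product, each at its lowest located minimum: right-hand side less left-hand side; free energy is meant at 298.15 K, with each molecule as an ideal gas at 1 atm.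

The reaction energies in electronic energy are -17.0 kcal/mol (the tert-butoxy member) and -18.4 kcal/mol (the 4-(dimethylamino)phenyl member): the 4-(dimethylamino)phenyl member is lower in reaction energy by 1.4 kcal/mol.

In free energy, -19.1 kcal/mol is computed as the reaction energy of the tert-butoxy member, -19.5 kcal/mol as that of the 4-(dimethylamino)phenyl member; neither is named as the lower, since 0.4 kcal/mol is too close to call.

The 4-(dimethylamino)phenyl member's reaction energy less the tert-butoxy member's equals the energy of an exchange on paper, in which the 4-(dimethylamino)phenyl member's reaction runs forwards and the tert-butoxy member's backwards.

The step from electronic energy to free energy changes the reaction energy of the tert-butoxy member by -2.1 kcal/mol and that of the 4-(dimethylamino)phenyl member by -1.1 kcal/mol: the difference goes from -1.4 kcal/mol to -0.4 kcal/mol, a change of 1.0 kcal/mol.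

Within the class (177 counted pairs from 120 reactions), 0.4 kcal/mol is the median size of a difference's change, 1.2 kcal/mol that of a reaction energy's shift; in eight pairs out of ten the change is 0.7 kcal/mol or less; for the 114 pairs that can be ranked in electronic energy, the ranking in free energy is the same in 108, reversed in none and too close to call in 6; this pair is part of that count.

In the case of one more pair from this class, the difference in electronic energy serves as the estimate in free energy, to within 0.7 kcal/mol eight times out of ten; in 108 of the 114 ranked pairs the lower member stays the same; for a single reaction energy the median shift is 1.2 kcal/mol, two times the difference's 0.4 kcal/mol or more; the counts compare one setting with the other and give no verdict on the harmonic treatment.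

Held against that rule, this pair's difference changes by 1.0 kcal/mol, outside the rule's 0.7 kcal/mol; and a ranking is possible in electronic energy (the 4-(dimethylamino)phenyl member lower) but not in free energy.

How often such an estimate holds was counted on some computed cases of the class; for further cases it may hold less often.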